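Exam question: what is meant by the barrier of `Cl[C:5]1=[CH:6]CC[CH:4]=[CH:2]1.O=C(C(F)(F)F)[CH:7]=[CH2:1]>>O=C(C(F)(F)F)[C@H:7]1[C@@H:4]2CC[C@@H:6]([C:5](Cl)=[CH:2]2)[CH2:1]1`, and how high is it?

C5 carries the chlorine and is bonded to the reacting carbon C6, while C2 stands between C5 and the other reacting ring carbon, C4. In `[CH2:1]=[CH:7]C(=O)C(F)(F)F`, C7 carries the trifluoroacetyl group and C1 is a methylene end, joined to C7 by a double bond.

As drawn, from left to right, this step is a Diels-Alder reaction.

Two bonds form: C6-C1 forms, and C4-C7 forms in the same step. C5-C2 rises to a double bond. C6-C5 drops to a single bond, C2-C4 drops to a single bond and C1-C7 drops to a single bond. The transition state is endo, and its reacting atoms form a ring of six atoms.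

The forecaster reasoned that the trifluoromethyl ketone should lower the acceptor orbital of the alkene and ease the addition. The forecaster expected a small net effect from the chlorine. It reasoned that the locked ring diene should pay no conformational penalty, but that such dienes should stay moderately reactive. The forecaster reasoned that gaining two sigma bonds at the expense of two pi bonds should make the step strongly exothermic.

For the energies, unless something else is named, barriers are counted from the separated molecules and given in electronic energy, in the gas phase, at ωB97M-V/def2-TZVP//B3LYP-D3(BJ)/def2-SVP. The calculation gives a 12.1 kcal/mol barrier in electronic energy above the separated molecules at ωB97M-V/def2-TZVP//B3LYP-D3(BJ)/def2-SVP in the gas phase. The blind forecast of 20.0 kcal/mol for the barrier in electronic energy above the separated molecules at ωB97M-V/def2-TZVP//B3LYP-D3(BJ)/def2-SVP in the gas phase came out 7.9 kcal/mol too high.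

A second starting point carries a 17.1 kcal/mol barrier in electronic energy above the complex of the two partners at ωB97M-V/def2-TZVP//B3LYP-D3(BJ)/def2-SVP in the gas phase. The gap between the two starting points can also be read at the level of the geometries. Counted from the complex of the two partners the barrier in electronic energy at B3LYP-D3(BJ)/def2-SVP in the gas phase is 8.2 kcal/mol higher than counted from the separated molecules. The depth of the complex is no sharp number here: in a double-zeta basis close partners borrow each other's basis functions, and that lowers both the complex and the transition state by a few kcal/mol against the separated molecules.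

The next thing to vary is the method, with the geometries kept as they are. Side by side, the barrier in electronic energy above the separated molecules in the gas phase, always with the saddle point and the minima on both sides as optimised at B3LYP-D3(BJ)/def2-SVP, comes to 3.6 kcal/mol at B3LYP-D3(BJ)/def2-SVP, 8.9 kcal/mol at M06-2X/6-311+G(d,p), 11.1 kcal/mol at M06-2X/def2-TZVP, 5.9 kcal/mol at PBE0-D3(BJ)/def2-TZVP and 12.1 kcal/mol at ωB97M-V/def2-TZVP. With B3LYP-D3(BJ)/def2-SVP as the reference, M06-2X/6-311+G(d,p)//B3LYP-D3(BJ)/def2-SVP gives a barrier, counted from the separated molecules, that is 5.3 kcal/mol higher, in electronic energy in the gas phase, and with B3LYP-D3(BJ)/def2-SVP as the reference, M06-2X/def2-TZVP//B3LYP-D3(BJ)/def2-SVP gives a barrier, counted from the separated molecules, that is 7.5 kcal/mol higher, in electronic energy in the gas phase. Likewise, with B3LYP-D3(BJ)/def2-SVP as the reference, PBE0-D3(BJ)/def2-TZVP//B3LYP-D3(BJ)/def2-SVP gives a barrier, counted from the separated molecules, that is 2.3 kcal/mol higher, in electronic energy in the gas phase.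

A continuum solvent is the last thing varied on this saddle point. The barrier, counted from the separated molecules, falls by 1.6 kcal/mol on the way from the gas phase into a conductor-like polarizable continuum model of acetonitrile, at B3LYP-D3(BJ)/def2-SVP, in electronic energy, while the barrier, counted from the separated molecules, moves by 0.9 kcal/mol on the way from the gas phase into the SMD (solvation model based on density) continuum model of acetonitrile, at B3LYP-D3(BJ)/def2-SVP, in electronic energy: the two values count as about the same. Then the barrier, counted from the separated molecules, moves by 0.7 kcal/mol on the way from the gas phase into a conductor-like polarizable continuum model of toluene, at B3LYP-D3(BJ)/def2-SVP, in electronic energy: the two values count as about the same, and the barrier, counted from the separated molecules, moves by 0.5 kcal/mol on the way from the gas phase into the SMD (solvation model based on density) continuum model of toluene, at B3LYP-D3(BJ)/def2-SVP, in electronic energy: the two values count as about the same.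

What remains is where the step leads. The path ends on a -35.0 kcal/mol reaction energy in electronic energy between the minima at the two ends of the path at ωB97M-V/def2-TZVP//B3LYP-D3(BJ)/def2-SVP in the gas phase. Beside it stands a -30.8 kcal/mol reaction energy in electronic energy between the minima at the two ends of the path at B3LYP-D3(BJ)/def2-SVP in the gas phase. The calculation also gives a -40.0 kcal/mol reaction energy in electronic energy between the separate, relaxed molecules of the two sides at ωB97M-V/def2-TZVP//B3LYP-D3(BJ)/def2-SVP in the gas phase. The blind forecast of -31.0 kcal/mol for the reaction energy in electronic energy between the separate, relaxed molecules of the two sides at ωB97M-V/def2-TZVP//B3LYP-D3(BJ)/def2-SVP in the gas phase came out 9.0 kcal/mol too high.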